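In `NC(=O)[C@H:4]([CH:5]=O)[CH3:2]>>NC(=O)[CH:4]=[CH2:2].O=[CH2:5]`, C5-H2 forms, and C2-H2 and C4-C5 break. In this step, as in every member of its class, a carbon-hydrogen bond forms, a carbon-carbon bond breaks, a carbon-hydrogen bond breaks and a carbon-carbon single bond becomes a double bond; the members are steps that start from one molecule, all from two public data sets and recomputed here. The sorting looks at the changing bonds and at which of them share an atom, at nothing beyond in the molecule; the members hold up to 10 non-hydrogen atoms.

The reactant `NC(=O)[C@H:4]([CH:5]=O)[CH3:2]` is a single open-chain molecule centred on C4, a stereocentre that bears one hydrogen, a primary amide group through its carbonyl carbon, the formyl carbon C5 and the methyl carbon C2. H2 is one of the three hydrogens of that methyl group. C5 carries one hydrogen of its own and a double bond to oxygen. H2 passes from the methyl carbon to the formyl carbon, and the formyl unit parts from C4 in the same step. C2-C4 rises to a double bond. At the saddle point C2, C4, C5 and H2 form a ring of four atoms. One molecule becomes two: `NC(=O)[CH:4]=[CH2:2]`, acrylamide, with C4 bearing one hydrogen and the amide group and C2 a methylene end, and `O=[CH2:5]`, formaldehyde, with C5 bearing two hydrogens, the former H2 among them. The stereocentre at C4 is gone from acrylamide.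

Counted from the minimum at the reactant end of the path: electronic energies, gas phase, geometries from B3LYP-D3(BJ)/def2-SVP throughout. Between M06-2X/def2-TZVP and ωB97M-V/def2-TZVP this step's barrier moves by +1.4 kcal/mol: from 75.3 kcal/mol to 76.7 kcal/mol. The 309 steps of its class computed alike show +0.2 kcal/mol in the median for that change, eight of ten between -1.6 kcal/mol and +1.3 kcal/mol: this step lies over the upper end of that span. The class's median move is small, +0.2 kcal/mol, so it is the allowance that counts; take the barrier at M06-2X/def2-TZVP of a next step computed alike and add the median of its class; the barrier at ωB97M-V/def2-TZVP should lie within 1.8 kcal/mol of that: in the class itself that held for eight of ten or more of the steps. This step's own barriers, 75.3 kcal/mol at M06-2X/def2-TZVP and 76.7 kcal/mol at ωB97M-V/def2-TZVP, differ by 1.4 kcal/mol; with the median added the sum reads 75.5 kcal/mol and misses by 1.2 kcal/mol: within the allowance; that allowance is the span's longer side from the median: a step can lie beyond the end nearer the median and within the allowance. This step is one of the 309 steps counted.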